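`CC(=O)c1ccc(/[N:2]=[CH:3]/[CH:7]=[N+:5]=[N-:9])cc1`

On the reactant side, a benzene ring with an acetyl group para to the chain sits on the imine nitrogen N2, and a diazo group, made up of N5 and N9, sits on C7, the carbon next to the imine carbon C3: `CC(=O)c1ccc(/[N:2]=[CH:3]/[CH:7]=[N+:5]=[N-:9])cc1>>CC(=O)c1ccc(-[n:2]2[cH:3][cH:7][n:5][n:9]2)cc1`. The step drawn here, read from left to right, is a ring closure of an alpha-diazoimine to a 1,2,3-triazole. One molecule stands on each side of the arrow. The reactant carries an open chain of five heavy atoms, running N2, C3, C7, N5, N9, and each of C3 and C7 bears a single hydrogen. The diazo group is drawn with formal charges, plus on N5 and minus on the terminal atom N9, and the molecule as a whole is neutral. The product contains a five-membered ring of three nitrogen and two carbon atoms, attached to the benzene ring through one of its nitrogens. One bond forms, N2-N9, between the two end atoms of the chain, and no bond breaks as drawn. All five chain atoms are ring atoms on the product side, and N5 and N9 carry no formal charge there. In a drawing of the ring with localised bonds, N2-C3 and C7-N5 drop to single bonds and C3-C7 rises to a double bond. N9 has N5 as its one bonded partner in the reactant, and N5 and N2 as its two in the product. N2 joins the two rings of the product, with the new bond placing N9 directly beside the nitrogen that carries the benzene ring. Both reaction energies are differences between the minima at the two ends of the path, product side less reactant side; a single level serves throughout, B3LYP-D3(BJ)/def2-SVP in the gas phase, for geometries and harmonic frequencies too; in this class one molecule becomes another. The correction of this step is +2.2 kcal/mol: its reaction energy is -17.2 kcal/mol in electronic energy and -15.0 kcal/mol with zero-point energy. Every vibration keeps some energy even at absolute zero, its zero-point energy; the number of molecules stays the same, so no free motion is traded for vibration: the correction comes from vibrations that have grown stiffer or softer. Whatever the class, over 550 computed steps in which one molecule becomes another, the largest with 23 non-hydrogen atoms, the corrections centre on a median of +0.3 kcal/mol, with four in five between -1.0 kcal/mol and +2.1 kcal/mol; so a step of no known class is estimated by its electronic reaction energy unchanged, with 1.8 kcal/mol as the margin. Among 38 counted steps of this class the median correction is +2.0 kcal/mol; +2.0 kcal/mol to +2.2 kcal/mol holds four in five; this step's own correction lies at the upper end of that range. With the class known, add 2.0 kcal/mol to a further step's electronic reaction energy to get the one with zero-point energy, with a margin of 0.2 kcal/mol (how far that range reaches from its median); a margin here is on the correction alone, not on the reaction energy's own accuracy. This step by the coarser rule: -17.2 kcal/mol unchanged, against -15.0 kcal/mol from the calculation, a gap of 2.2 kcal/mol, outside that rule's margin of 1.8 kcal/mol. With the class known, -17.2 kcal/mol plus 2.0 kcal/mol comes to -15.2 kcal/mol, which leaves 0.2 kcal/mol to the computed -15.0 kcal/mol, inside the class's margin of 0.2 kcal/mol; here the class's rule comes nearer.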